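Which bonds are made and broken in `CO[c:8]1[cH:2][cH:7][cH:4]c(=O)[o:5]1.CO[C:3]#[C:6]C>>CO[C@:8]12[CH:2]=[CH:7][C@H:4](C(=O)[O:5]1)[C:6](C)=[C:3]2OC`, and what does each reacting atom carry?

As drawn, from left to right, this step is a Diels-Alder reaction of a 2-pyrone with an alkyne.

C4-C6 and C8-C3 are the two bonds to be made, and as drawn no bond is broken outright. The pyrone `CO[c:8]1[cH:2][cH:7][cH:4]c(=O)[o:5]1` is a six-membered lactone: its ring runs from O5 to C8, on through C2, C7 and C4 to the carbonyl carbon, and back to O5. Its diene is the chain of C8, C2, C7 and C4, drawn with double bonds at C2-C8 and C4-C7. C8 bears a methoxy group and is bonded to the ring oxygen O5. C4 bears a hydrogen and is bonded to the carbonyl carbon. C2 and C7 each bear a hydrogen. The alkyne `C[C:6]#[C:3]OC` has its triple bond at C6-C3, with a methoxy group on C3 and a methyl group on C6. The pairing as drawn joins the two carbons that bear methoxy groups, C8 and C3, and joins C6, with its methyl group, to C4, with its hydrogen. C6-C3 drops to a double bond. C4-C7 drops to a single bond, C2-C8 drops to a single bond, and C7-C2 rises to a double bond. The product `CO[C:3]1=[C:6](C)[C@@H:4]2[CH:7]=[CH:2][C@@:8]1(OC)[O:5]C2=O` is bicyclic, with C8 and C4 as its bridgeheads, linked by three two-atom bridges: C2 and C7, C3 and C6, and O5 with the carbonyl carbon. C8 now carries four single bonds, to the oxygen of its methoxy group, O5, C2 and C3. C4 carries its hydrogen, C7, the carbonyl carbon and C6.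

In this class two molecules meet at the saddle point; level, geometries and harmonic frequencies: B3LYP-D3(BJ)/def2-SVP, gas phase; both barriers count from the separated molecules. Added here is the change in zero-point energy, the energy that a molecule's vibrations keep even at absolute zero. A correction of +1.0 kcal/mol leads from 19.7 kcal/mol in electronic energy to 20.7 kcal/mol with zero-point energy. Four in five of 157 counted reactions of the class show a correction from +0.5 kcal/mol to +1.0 kcal/mol, median +0.7 kcal/mol. What to try on a further reaction of the class: add 0.7 kcal/mol, allow a margin of 0.3 kcal/mol; at least four cases in five stayed inside that. Here: 20.4 kcal/mol by the sum, 20.7 kcal/mol by the calculation: 0.3 kcal/mol apart, inside the margin.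

How often such an estimate holds was counted on some computed cases of the class; for further cases it may hold less often.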